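What sits at the reacting atoms in `COc1cccc(C[S:3]C)c1.[CH3:6][Br:9]>>COc1cccc(C[S@@+:3](C)[CH3:6])c1.[Br-:9]`? S3 carries a methyl group and a benzylic methylene, and the ring beyond that methylene bears a methoxy group meta to it. C6 is a methyl carbon whose one other heavy neighbour is Br9. S3-C6 forms and C6-Br9 breaks, and two neutral molecules give a cation and a bromide anion. As drawn, from left to right, this step is a bimolecular alkylation of a sulfide by an alkyl halide to a sulfonium salt.

What height of barrier should one look for, with the structures alone to go on? The forecaster reasoned that sulfur was a soft, polarizable nucleophile with two small alkyl groups on it. It judged that the benzyl group would slightly reduce the nucleophilicity of S3. The forecaster thought the meta methoxy group too remote to matter much. It reasoned that a polar solvent was essential, since charge was being created. From all this a barrier typical of sulfide methylation by a methyl halide would be expected. And the energy of the whole step? The forecaster reasoned that the new carbon-sulfur bond was somewhat weaker than the carbon-bromine bond lost. It concluded that the gain would come from solvation of the two ions, and that the step would end downhill.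

Such reasoning can only be tested once the terms are fixed: energies are given in electronic energy at ωB97M-V/def2-TZVP//B3LYP-D3(BJ)/ma-def2-SVP (with p functions on hydrogen) in a conductor-like polarizable continuum model of acetonitrile, unless something else is named, and a barrier is counted from the separated molecules; the geometries were optimised in that medium too. How high, on those terms, is the saddle point? The calculation puts it at a barrier of 16.6 kcal/mol in electronic energy above the separated molecules at ωB97M-V/def2-TZVP//B3LYP-D3(BJ)/ma-def2-SVP (with p functions on hydrogen) in a conductor-like polarizable continuum model of acetonitrile. As to that height, the blind forecast of 22.0 kcal/mol for the barrier in electronic energy above the separated molecules at ωB97M-V/def2-TZVP//B3LYP-D3(BJ)/ma-def2-SVP (with p functions on hydrogen) in a conductor-like polarizable continuum model of acetonitrile was 5.4 kcal/mol too high.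

Is a bare electronic energy all that has to be known, though? Zero-point energy is the vibrational energy that a molecule keeps even in its lowest state. Counting it yields a barrier of 17.0 kcal/mol in electronic energy with zero-point energy above the separated molecules at ωB97M-V/def2-TZVP//B3LYP-D3(BJ)/ma-def2-SVP (with p functions on hydrogen) in a conductor-like polarizable continuum model of acetonitrile. What does heat add to that? Enthalpy brings a barrier of 17.2 kcal/mol in enthalpy above the separated molecules at ωB97M-V/def2-TZVP//B3LYP-D3(BJ)/ma-def2-SVP (with p functions on hydrogen) in a conductor-like polarizable continuum model of acetonitrile. And once free energy enters? The harmonic treatment arrives at a barrier of 26.8 kcal/mol in free energy (harmonic, 1 atm) above the separated molecules at ωB97M-V/def2-TZVP//B3LYP-D3(BJ)/ma-def2-SVP (with p functions on hydrogen) in a conductor-like polarizable continuum model of acetonitrile. Can the handling of the low modes be trusted to leave that alone? Treated after Grimme, they lead to a barrier of 28.0 kcal/mol in free energy (low modes after Grimme, 1 atm) above the separated molecules at ωB97M-V/def2-TZVP//B3LYP-D3(BJ)/ma-def2-SVP (with p functions on hydrogen) in a conductor-like polarizable continuum model of acetonitrile. What of the standard state? The harmonic route then ends at a barrier of 24.9 kcal/mol in free energy (harmonic, 1 M) above the separated molecules at ωB97M-V/def2-TZVP//B3LYP-D3(BJ)/ma-def2-SVP (with p functions on hydrogen) in a conductor-like polarizable continuum model of acetonitrile. The route after Grimme ends at a barrier of 26.1 kcal/mol in free energy (low modes after Grimme, 1 M) above the separated molecules at ωB97M-V/def2-TZVP//B3LYP-D3(BJ)/ma-def2-SVP (with p functions on hydrogen) in a conductor-like polarizable continuum model of acetonitrile.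

How much rests on the choice of functional and basis set?
With the saddle point and the minima on both sides kept as optimised at B3LYP-D3(BJ)/ma-def2-SVP (with p functions on hydrogen), the barrier in electronic energy above the separated molecules in a conductor-like polarizable continuum model of acetonitrile comes to 10.3 kcal/mol at B3LYP-D3(BJ)/ma-def2-SVP (with p functions on hydrogen), 10.2 kcal/mol at B3LYP-D3(BJ)/def2-TZVP, 12.7 kcal/mol at PBE0-D3(BJ)/def2-TZVP, 16.9 kcal/mol at ωB97X-D/def2-TZVP and 16.6 kcal/mol at ωB97M-V/def2-TZVP.

And how much rests on the continuum around the molecules? Going from the gas phase to a conductor-like polarizable continuum model of dichloromethane at B3LYP-D3(BJ)/ma-def2-SVP (with p functions on hydrogen), both on the geometries optimised in a conductor-like polarizable continuum model of acetonitrile, in electronic energy, lowers the barrier, counted from the separated molecules, by 8.1 kcal/mol. Going from the gas phase to a conductor-like polarizable continuum model of acetonitrile at B3LYP-D3(BJ)/ma-def2-SVP (with p functions on hydrogen), both on the geometries optimised in a conductor-like polarizable continuum model of acetonitrile, in electronic energy, lowers the barrier, counted from the separated molecules, by 9.2 kcal/mol. Going from the gas phase to a conductor-like polarizable continuum model of water at B3LYP-D3(BJ)/ma-def2-SVP (with p functions on hydrogen), both on the geometries optimised in a conductor-like polarizable continuum model of acetonitrile, in electronic energy, lowers the barrier, counted from the separated molecules, by 9.4 kcal/mol.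

Where, finally, does the step lead? The path has a reaction energy of -13.4 kcal/mol in electronic energy between the minima at the two ends of the path at B3LYP-D3(BJ)/ma-def2-SVP (with p functions on hydrogen) in a conductor-like polarizable continuum model of acetonitrile. It also has a reaction energy of -13.7 kcal/mol in electronic energy between the minima at the two ends of the path at ωB97M-V/def2-TZVP//B3LYP-D3(BJ)/ma-def2-SVP (with p functions on hydrogen) in a conductor-like polarizable continuum model of acetonitrile. The calculation finds a reaction energy of -8.0 kcal/mol in electronic energy between the separate, relaxed molecules of the two sides at ωB97M-V/def2-TZVP//B3LYP-D3(BJ)/ma-def2-SVP (with p functions on hydrogen) in a conductor-like polarizable continuum model of acetonitrile. The blind forecast of -6.0 kcal/mol for the reaction energy in electronic energy between the separate, relaxed molecules of the two sides at ωB97M-V/def2-TZVP//B3LYP-D3(BJ)/ma-def2-SVP (with p functions on hydrogen) in a conductor-like polarizable continuum model of acetonitrile was 2.0 kcal/mol too high, which counts as a hit.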